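`CC(=O)[N-:7]/[N+:5](C)=[N:1]/C(F)(F)F.Cl[C:9]#[CH:4]>>CC(=O)[N:7]1[N:5](C)[N:1](C(F)(F)F)[CH:4]=[C:9]1Cl`

`CC(=O)[N-:7]/[N+:5](C)=[N:1]/C(F)F.Cl[C:9]#[CH:4]>>CC(=O)[N:7]1[N:5](C)[N:1](C(F)F)[CH:4]=[C:9]1Cl`

As drawn, from left to right, either reaction is a 1,3-dipolar cycloaddition of an azimine to an alkyne.

The single change between the two structures is on N1: the trifluoromethyl member carries a trifluoromethyl group there, and the difluoromethyl member carries a difluoromethyl group, with a hydrogen on that carbon in place of one fluorine. Everything else in the two drawings is the same. The azimine is a chain of three nitrogens. N7 at one end holds the formal negative charge and an acetyl group. N5 in the middle holds the formal positive charge and a methyl group, and it is double-bonded to N1 at the other end. The alkyne is chloroacetylene, with the chlorine on C9 and a hydrogen on C4. In both members two bonds form: N1-C4 and N7-C9. No bond breaks as drawn. N1-N5 drops to a single bond, and the triple bond C4-C9 drops to a double bond. The changed group sits directly on N1, an atom that gains a new bond. Each product is a neutral ring of five atoms: N7, N5, N1, C4 and C9.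

The zero of both barriers is the separated molecules; a gap is called only where it is larger than 1.0 kcal/mol; all barriers here are electronic energies from one level, B3LYP-D3(BJ)/def2-SVP; the energies in both media rest on the geometries optimised in the gas phase.

In the gas phase, the trifluoromethyl member has a barrier of 9.9 kcal/mol and the difluoromethyl member one of 8.7 kcal/mol; the difluoromethyl member's is the lower by 1.2 kcal/mol.

For the trifluoromethyl member the barrier in a conductor-like polarizable continuum model of toluene is 11.2 kcal/mol, for the difluoromethyl member it is 9.7 kcal/mol, a gap of 1.5 kcal/mol with the difluoromethyl member as the lower.

From the gas phase to the conductor-like model of toluene the trifluoromethyl member's barrier moves by +1.3 kcal/mol and the difluoromethyl member's by +1.0 kcal/mol; the difluoromethyl member's barrier less the trifluoromethyl member's makes a gap of -1.2 kcal/mol before the change and of -1.5 kcal/mol after, a move of 0.3 kcal/mol.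

Across 532 counted pairs of 359 reactions in this class, by size, the median move is 2.0 kcal/mol for a barrier and 0.6 kcal/mol for a gap, and eight gaps of ten move by 1.2 kcal/mol or less; 355 of the pairs have a gap that is called in the gas phase: in the conductor-like model of toluene the order is kept in 325 of these, turned round in 2 and too close to call in 28; the count holds this pair too.

For a further pair of this class, carry the gap over from the gas phase to the conductor-like model of toluene unchanged and allow 1.2 kcal/mol, which covers eight cases of ten; against a gap's 0.6 kcal/mol, a barrier's own median move is 2.0 kcal/mol: twice as much or more; the 1.2 kcal/mol comes from the spread of the gaps' moves and holds nothing of the error of the continuum model.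

Worked on this pair: a move of 0.3 kcal/mol, within the 1.2 kcal/mol that eight of ten keep; the difluoromethyl member has the lower barrier in the gas phase and in the conductor-like model of toluene alike: the order holds.

How often such an estimate holds was counted on some computed cases of the class; for further cases it may hold less often.

On the same geometries the more reliable ωB97M-V/def2-TZVP gives gas-phase barriers of 16.1 kcal/mol for the trifluoromethyl member and 16.0 kcal/mol for the difluoromethyl member. By those values the two barriers are too close to rank. In toluene, by the same solvent shifts as above, they become 17.4 kcal/mol for the trifluoromethyl member and 17.0 kcal/mol for the difluoromethyl member, so there the two barriers are too close to rank.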